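Start with the drawing: `CO[C:11]1=[CH:7][C@@H:10]2[O:4][C:9](=O)[C@H:3]1[C:5](C(F)(F)F)=[C:2]2C`. You are looking at a bicyclic lactone with C3 and C10 as its bridgeheads. C3 carries the carbonyl carbon C9, and C10 carries the ring oxygen O4. C11 bears a methoxy group, C2 a methyl group and C5 a trifluoromethyl group. What is changed in the second member? Only the group on C5, which is methoxy in `COC1=C[C@H]2OC(=O)[C@@H]1C(OC)=C2C`.

What must happen to these molecules? Two bonds break, C3-C9 and C10-O4. The reaction as drawn is `CO[C:11]1=[CH:7][C@@H:10]2[O:4][C:9](=O)[C@H:3]1[C:5](C(F)(F)F)=[C:2]2C>>CO[c:11]1[cH:7][cH:10][c:2](C)[c:5](C(F)(F)F)[cH:3]1.O=[C:9]=[O:4]`: carbon dioxide leaves and a benzene ring remains. Where does the varied group sit relative to all this? C5 is on neither breaking bond, and it stands right next to C3.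

So what would you expect from the structures alone? The forecaster reasoned that the carbon-oxygen bond would run ahead and that C10 would take on cationic character spread over C2, C5, C7 and C11. A methoxy group on C5 should feed electron density into that system, while a trifluoromethyl group should pull density out of it. The forecaster concluded that the methoxy member would have the lower barrier. It judged that one group at one position would be influential but not overwhelming.

What follows is electronic energy at ωB97M-V/def2-TZVP on geometries from B3LYP-D3(BJ)/def2-SVP in the gas phase wherever nothing else is named, with each barrier counted from the reactant at its lowest located minimum. As to the two barriers, the blind forecast that the methoxy member would have the lower barrier holds: the barrier in electronic energy above the reactant at its lowest located minimum at ωB97M-V/def2-TZVP//B3LYP-D3(BJ)/def2-SVP in the gas phase for the methoxy member, 13.9 kcal/mol, is lower than that for the trifluoromethyl member, 21.0 kcal/mol. The blind forecast of 3.0 kcal/mol for the gap by which the methoxy member would lie below the other, both barriers taken in electronic energy above the reactant at its lowest located minimum at ωB97M-V/def2-TZVP//B3LYP-D3(BJ)/def2-SVP in the gas phase, came out 4.1 kcal/mol too small. Across the swap on C5, the barrier in electronic energy above the reactant at its lowest located minimum at ωB97M-V/def2-TZVP//B3LYP-D3(BJ)/def2-SVP in the gas phase of the trifluoromethyl member lies 7.1 kcal/mol above that of the methoxy member.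

Now look inside the two transition states. Bond orders are Wiberg bond orders in the IAO basis, at B3LYP-D3(BJ)/def2-SVP. Begin with C3-C9, the breaking bond that ends on the neighbour of C5. The other one to hold beside it is C10-O4, on the opposite bridgehead. At the transition state of the trifluoromethyl member, C3-C9 is less advanced than C10-O4, and at the transition state of the methoxy member, C3-C9 is less advanced than C10-O4. How do the members compare bond by bond? The two members are about the same in the mean share of their change in bond order that the two breaking bonds have made, the share of its change in bond order that C3-C9 has made and the share of its change in bond order that C10-O4 has made, all at the transition state. And where on the path do these saddle points stand? The transition state is early in both members.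

How evenly do the two bonds change? The trifluoromethyl member shows a synchronicity of 0.58 at the transition state of the trifluoromethyl member, and the methoxy member shows a synchronicity of 0.53 at the transition state of the methoxy member.

Where does the step end? The reaction energy in electronic energy between the separate, relaxed molecules of the two sides at ωB97M-V/def2-TZVP//B3LYP-D3(BJ)/def2-SVP in the gas phase for the methoxy member, -43.3 kcal/mol, is lower than that for the trifluoromethyl member, -40.1 kcal/mol.

How far does the effect on the barrier hang on the method? The barrier in electronic energy above the reactant at its lowest located minimum at B3LYP-D3(BJ)/def2-SVP in the gas phase for the methoxy member, 9.8 kcal/mol, is lower than that for the trifluoromethyl member, 16.1 kcal/mol.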